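I begin with the ring of five atoms at the saddle point, where the bonds change, and I write the reaction down beside it: `C[S@@:8](=[O:5])[S:7][CH2:3]c1ccc(C#N)cc1>>C[S:8][OH:5].N#Cc1ccc([CH:3]=[S:7])cc1`. That ring at the saddle point runs C3, H3, O5, S8, S7 and back to C3.

I read the left side atom by atom. S8 carries a methyl group, the doubly bonded O5 and S7. S7 leads to C3. C3 carries H3 and a benzene ring with a cyano group on it.

Now the right side. The former H3 sits on O5, and O5 is singly bonded to S8. C3 is doubly bonded to S7. The two sulfur atoms have parted, and one molecule has become two.

As drawn, from left to right, this step is a syn elimination of a thiosulfinate over five centres, giving a thiocarbonyl compound and a sulfenic acid.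

I list the changes one at a time. H3-O5 forms. H3-C3 breaks. S7-S8 breaks. C3-S7 rises to a double bond. S8-O5 drops to a single bond.

Next I fix the ground I stand on. The saddle point and the minima on both sides were optimised at B3LYP-D3(BJ)/def2-SVP. Every other level here is a single point on those geometries.

Two questions are open. How high is the barrier at the geometry's own level? How far does the number differ from one level to another?

Barriers are counted from the reactant at its lowest located minimum; unless something else is named they are given in electronic energy, in the gas phase, at B3LYP-D3(BJ)/def2-SVP.

I take the geometry's own level to begin with. For the climb to the saddle point, the calculation gives a 14.4 kcal/mol barrier in electronic energy above the reactant at its lowest located minimum at B3LYP-D3(BJ)/def2-SVP in the gas phase. The two sides are separated by a 14.2 kcal/mol reaction energy in electronic energy between the separate, relaxed molecules of the two sides at B3LYP-D3(BJ)/def2-SVP in the gas phase.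

I stay with the same family of names for the next single point. Here the climb comes out as a 17.9 kcal/mol barrier in electronic energy above the reactant at its lowest located minimum at B3LYP/6-31G(d)//B3LYP-D3(BJ)/def2-SVP in the gas phase. The two sides now stand apart by an 8.1 kcal/mol reaction energy in electronic energy between the separate, relaxed molecules of the two sides at B3LYP/6-31G(d)//B3LYP-D3(BJ)/def2-SVP in the gas phase. I want the shift as well: in electronic energy in the gas phase, the change from B3LYP-D3(BJ)/def2-SVP to B3LYP/6-31G(d)//B3LYP-D3(BJ)/def2-SVP raises the barrier, counted from the reactant at its lowest located minimum, by 3.5 kcal/mol.

Now I change the name altogether. This single point yields an 18.6 kcal/mol barrier in electronic energy above the reactant at its lowest located minimum at M06-2X/6-311+G(d,p)//B3LYP-D3(BJ)/def2-SVP in the gas phase. For the overall step it yields a 9.7 kcal/mol reaction energy in electronic energy between the separate, relaxed molecules of the two sides at M06-2X/6-311+G(d,p)//B3LYP-D3(BJ)/def2-SVP in the gas phase. I note the shift again: in electronic energy in the gas phase, the change from B3LYP-D3(BJ)/def2-SVP to M06-2X/6-311+G(d,p)//B3LYP-D3(BJ)/def2-SVP raises the barrier, counted from the reactant at its lowest located minimum, by 4.2 kcal/mol.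

One level remains, and I treat it in the same way. The saddle point stands at a 24.9 kcal/mol barrier in electronic energy above the reactant at its lowest located minimum at ωB97X-D/def2-TZVP//B3LYP-D3(BJ)/def2-SVP in the gas phase. Its companion for the overall step is a 20.7 kcal/mol reaction energy in electronic energy between the separate, relaxed molecules of the two sides at ωB97X-D/def2-TZVP//B3LYP-D3(BJ)/def2-SVP in the gas phase. I close the list with the shift: in electronic energy in the gas phase, the change from B3LYP-D3(BJ)/def2-SVP to ωB97X-D/def2-TZVP//B3LYP-D3(BJ)/def2-SVP raises the barrier, counted from the reactant at its lowest located minimum, by 10.5 kcal/mol.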